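In `CC(=O)[C:9]#[N+:2][S-:1].CO[C@@H](C)[CH:6]=[O:7]>>CO[C@@H](C)[C@@H:6]1[S:1][N:2]=[C:9](C(C)=O)[O:7]1`, an acetyl group sits on C9 of the first reactant, and on the second reactant C6 holds one hydrogen beside a carbon that bears a methoxy group and a methyl group. The step drawn here, read from left to right, is a 1,3-dipolar cycloaddition of a nitrile sulfide to a carbonyl group. In the first reactant, C9 is triple-bonded to N2, N2 carries a formal positive charge, and S1, singly bonded to N2, carries a formal negative charge. The second reactant is an aldehyde with C6 double-bonded to O7, and the carbon beside C6 is a stereocentre. The product is one neutral molecule built on a five-membered ring of one sulfur, one nitrogen, one oxygen and two carbons. Two new bonds stand in it: C9-O7 joins the nitrile carbon to the carbonyl oxygen, and S1-C6 joins the sulfur to the carbonyl carbon. No bond breaks outright. O7-C6 drops to a single bond. C9-N2, triple on the left, is a double bond in the ring, and N2 and S1 carry no formal charge there. C6 is drawn in the product as a stereocentre of defined configuration. The two levels differ in how the energy is computed, not in the structures: the geometries are those of B3LYP-D3(BJ)/def2-SVP; a reaction energy is the difference between the separate, relaxed molecules of the two sides; electronic energies in the gas phase are used throughout. At B3LYP-D3(BJ)/def2-SVP this step's reaction energy is -37.8 kcal/mol; at ωB97M-V/def2-TZVP it is -45.8 kcal/mol: the reaction energy shifts by -8.0 kcal/mol. Within the class, over 63 counted steps, the shift has its median at -8.3 kcal/mol; -10.0 kcal/mol to -6.9 kcal/mol holds eight of ten; among those counted, this step lies inside that span. On a further step of the class, its reaction energy at B3LYP-D3(BJ)/def2-SVP less 8.3 kcal/mol stands for the one at ωB97M-V/def2-TZVP, give or take 1.7 kcal/mol, that span's farthest reach from its median; the margin is on the shift between the two levels alone, not on how accurate either level is. Worked on this step, -37.8 kcal/mol less 8.3 kcal/mol makes -46.1 kcal/mol; at ωB97M-V/def2-TZVP the calculation gives -45.8 kcal/mol, 0.3 kcal/mol away, inside the margin.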